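`CC(=O)N(C)[C@]1(C)C[C@@H:1]2[N:5]=[N:6][C@@:2]1(C)[N:9]=[N:8]2`

Look at the two bridgehead carbons, C1 and C2. C1 bears a hydrogen and is bonded to a methylene group. C2 bears a methyl group and is bonded to a ring carbon that carries a methyl group and an amide nitrogen, and that nitrogen in turn holds a methyl and an acetyl group. Two nitrogen bridges, N5-N6 and N9-N8, join C1 and C2, both drawn as double bonds; the third bridge is the methylene group and that ring carbon. Here is the step: `CC(=O)N(C)[C@]1(C)C[C@@H:1]2[N:5]=[N:6][C@@:2]1(C)[N:9]=[N:8]2>>CC(=O)N(C)[C@]1(C)C[CH:1]=[N:5][N:6]=[C:2]1C.[N:8]#[N:9]`.

What has to change? C2-N9 and N8-C1 break, and N8 and N9 leave as dinitrogen, with N8-N9 rising to a triple bond. In the six-membered ring that remains, C2-N6 and C1-N5 each rise to a double bond, and N5-N6 drops to a single bond. The step drawn here, read from left to right, is a retro-Diels-Alder loss of dinitrogen from the bicyclic adduct of an azine and an alkene.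

The saddle point and the minima on both sides were optimised at B3LYP-D3(BJ)/def2-SVP, in gas phase, and every other level you meet here is a single point on those geometries. So how high is the barrier at each level, what is the reaction energy, and how far does each barrier stand from the one at the geometry's own level?

Barriers are counted from the reactant at its lowest located minimum; unless something else is named they are given in electronic energy, in the gas phase, at B3LYP-D3(BJ)/def2-SVP. The calculation gives a barrier of 8.8 kcal/mol in electronic energy above the reactant at its lowest located minimum at B3LYP-D3(BJ)/def2-SVP in the gas phase. Beside it stands a reaction energy in electronic energy between the separate, relaxed molecules of the two sides at B3LYP-D3(BJ)/def2-SVP in the gas phase that comes to -37.0 kcal/mol.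

Now swap the basis set: what does B3LYP-D3(BJ)/6-31G(d) give? You find a barrier of 8.6 kcal/mol in electronic energy above the reactant at its lowest located minimum at B3LYP-D3(BJ)/6-31G(d)//B3LYP-D3(BJ)/def2-SVP in the gas phase. Next comes a reaction energy in electronic energy between the separate, relaxed molecules of the two sides at B3LYP-D3(BJ)/6-31G(d)//B3LYP-D3(BJ)/def2-SVP in the gas phase that comes to -35.0 kcal/mol. Going from B3LYP-D3(BJ)/def2-SVP to B3LYP-D3(BJ)/6-31G(d)//B3LYP-D3(BJ)/def2-SVP, in electronic energy in the gas phase, moves the barrier, counted from the reactant at its lowest located minimum, by 0.2 kcal/mol, which counts as about the same.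

What about another functional on the original basis set, ωB97X-D/def2-SVP? The computed figure is a barrier of 13.1 kcal/mol in electronic energy above the reactant at its lowest located minimum at ωB97X-D/def2-SVP//B3LYP-D3(BJ)/def2-SVP in the gas phase. Its partner is a reaction energy in electronic energy between the separate, relaxed molecules of the two sides at ωB97X-D/def2-SVP//B3LYP-D3(BJ)/def2-SVP in the gas phase that comes to -36.1 kcal/mol. Going from B3LYP-D3(BJ)/def2-SVP to ωB97X-D/def2-SVP//B3LYP-D3(BJ)/def2-SVP, in electronic energy in the gas phase, raises the barrier, counted from the reactant at its lowest located minimum, by 4.4 kcal/mol.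

Keep that functional and change the basis set: what of ωB97X-D/6-311+G(d,p)? Here you read a barrier of 12.0 kcal/mol in electronic energy above the reactant at its lowest located minimum at ωB97X-D/6-311+G(d,p)//B3LYP-D3(BJ)/def2-SVP in the gas phase. With it goes a reaction energy in electronic energy between the separate, relaxed molecules of the two sides at ωB97X-D/6-311+G(d,p)//B3LYP-D3(BJ)/def2-SVP in the gas phase that comes to -39.2 kcal/mol. Going from B3LYP-D3(BJ)/def2-SVP to ωB97X-D/6-311+G(d,p)//B3LYP-D3(BJ)/def2-SVP, in electronic energy in the gas phase, raises the barrier, counted from the reactant at its lowest located minimum, by 3.2 kcal/mol.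

One level remains: what of M06-2X/def2-TZVP? This time you have a barrier of 10.2 kcal/mol in electronic energy above the reactant at its lowest located minimum at M06-2X/def2-TZVP//B3LYP-D3(BJ)/def2-SVP in the gas phase. Alongside stands a reaction energy in electronic energy between the separate, relaxed molecules of the two sides at M06-2X/def2-TZVP//B3LYP-D3(BJ)/def2-SVP in the gas phase that comes to -42.0 kcal/mol. Going from B3LYP-D3(BJ)/def2-SVP to M06-2X/def2-TZVP//B3LYP-D3(BJ)/def2-SVP, in electronic energy in the gas phase, raises the barrier, counted from the reactant at its lowest located minimum, by 1.4 kcal/mol.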